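Which of the two new carbon-carbon bonds has come further at the transition state of this step, and how high does that point lie?

The reaction as drawn is `Clc1ccc(-[c:6]2nc[cH:3][n:4][n:7]2)cc1.CCO[C:9]#[CH:1]>>CCO[c:9]1[c:6](-c2ccc(Cl)cc2)nc[cH:3][cH:1]1.[N:4]#[N:7]`. As drawn, from left to right, this step is a Diels-Alder reaction of a triazine or pyridazine with an alkyne in which dinitrogen leaves in the same kinetic step. From the saddle point the path followed at this level leads down to the aromatic ring and dinitrogen and passes the bicyclic adduct's geometry without stopping at a minimum.

Start with the structures. Partner A is `Clc1ccc(-[c:6]2nc[cH:3][n:4][n:7]2)cc1`, which bears C3, N4, C6 and N7, and partner B is `[CH:1]#[C:9]OCC`, which bears C1 and C9. Partner A is a six-membered ring holding three nitrogen atoms. The chlorophenyl group stands on C6, and C3 carries a hydrogen. In partner B, the ethoxy group stands on C9, and C1 carries a hydrogen. Two bonds must form, C6-C9 and C3-C1, and two must break, C6-N7 and N4-C3. N4 and N7 leave as `N#N`, and the remaining atoms make up the ring of `CCO[c:9]1[cH:1][cH:3]cn[c:6]1-c1ccc(Cl)cc1`. The new bond C6-C9 therefore joins the two carbons with substituents, while C3-C1 joins the two carbons with hydrogens. Do these two bonds grow evenly, and how far have the ring bonds opened by the time they do?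

The optimised saddle point has 2.48 Å for C6-C9 and 1.96 Å for C3-C1 and 1.38 Å for C6-N7 and 1.39 Å for N4-C3 at the transition state. For the two ring bonds, the starting structure has C6-N7 measuring 1.34 Å at the reactant end of the path and N4-C3 measuring 1.33 Å.

How far has each bond come in electronic terms? By bond order is meant the Wiberg bond order in the IAO basis, by charge the IAO charge, at B3LYP-D3(BJ)/def2-SVP. The bond order of C3-C1 at the transition state, 0.46, is larger than that of C6-C9, 0.19, which settles the opening question for the bonds being made. On the side of the bonds being broken, the bond order of C6-N7 at the transition state, 1.25, and that of N4-C3, 1.21, are about the same. The four forming and breaking bonds have made 20% of their change in bond order on average at the transition state, and the transition state is early.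

In what sequence do the bonds move? Along the path C6-N7 lags behind C3-C1, and along the path N4-C3 and C6-N7 change together. The path runs in two stages through a single transition state, with no minimum between them.

Which partner gives electrons to the other? At the saddle point, partner B has given up 0.13 e of charge at the transition state.

How high is the climb? Read every energy as free energy (harmonic, 1 atm) at ωB97M-V/def2-TZVP on geometries from B3LYP-D3(BJ)/def2-SVP in the gas phase unless the sentence names something else, and every barrier as measured from the separated molecules. The calculation arrives at a barrier in free energy (harmonic, 1 atm) above the separated molecules at ωB97M-V/def2-TZVP//B3LYP-D3(BJ)/def2-SVP in the gas phase that comes to 37.1 kcal/mol.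

What does it cost to bend each partner into shape, and how much comes back once they interact? The 20.6 kcal/mol of electronic energy to distort partner A, the 12.6 kcal/mol of electronic energy to distort partner B and the electronic interaction energy of -14.8 kcal/mol between them add up to the barrier of 18.4 kcal/mol in electronic energy above the separated molecules at B3LYP-D3(BJ)/def2-SVP in the gas phase.

Where does the step end? Its two sides are separated by a reaction energy of -101.8 kcal/mol in free energy (harmonic, 1 atm) between the separate, relaxed molecules of the two sides at ωB97M-V/def2-TZVP//B3LYP-D3(BJ)/def2-SVP in the gas phase.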